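`CC(C)[C@]1(C)C[C@@H:2]2[CH:8]=[N:7][C@@:5]1(C)[N:9]=[N:1]2`

C5 carries a methyl group, and its other neighbours are N7, N9 and a ring carbon bearing a methyl group and an isopropyl group. C2 carries one hydrogen and is joined to N1, C8 and a ring methylene group. C8 carries one hydrogen and is double-bonded to N7. N1 and N9 are double-bonded to each other and form a two-atom bridge between C2 and C5.

The step as drawn is `CC(C)[C@]1(C)C[C@@H:2]2[CH:8]=[N:7][C@@:5]1(C)[N:9]=[N:1]2>>CC(C)[C@]1(C)C[CH:2]=[CH:8][N:7]=[C:5]1C.[N:1]#[N:9]`. As drawn, from left to right, this step is a retro-Diels-Alder loss of dinitrogen from the bicyclic adduct of an azine and an alkene. C5-N9 and N1-C2 break, and N1 and N9 leave as dinitrogen. In the remaining ring, C2-C8 rises to a double bond, C5-N7 rises to a double bond and C8-N7 drops to a single bond.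

From the structures one would expect the new triple bond of dinitrogen to make the step strongly downhill, and the transition state should then come early. The forecaster reasoned that a highly substituted C5 next to a nitrogen lone pair would stabilise developing electron deficiency better than C2 could. C5-N9 should therefore change before N1-C2, and N1-C2 should go on breaking in the same continuous descent. The forecaster pictured a single stage with one transition state and no intermediate. The forecaster reasoned that the pull of dinitrogen would lower the barrier, and it thought that two partly broken sigma bonds would still cost energy.

Energies are given in electronic energy at B3LYP-D3(BJ)/def2-SVP in the gas phase, unless something else is named, and a barrier is counted from the minimum at the reactant end of the path. Bond orders are Wiberg bond orders in the IAO basis. The bonds to watch are C5-N9 and N1-C2: at 3% of the stretch of the path in which the bonds change the electronic energy at B3LYP-D3(BJ)/def2-SVP in the gas phase is 1.6 kcal/mol above the minimum at the reactant end of the path, with C5-N9 at 1.61 Å (bond order 0.83), N1-C2 at 1.58 Å (0.86).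

Where does the transition state lie? The transition state comes at 25% of the stretch of the path in which the bonds change. The blind forecast that the transition state would be early holds: judged by how far the bond changes have come at the transition state, 37% on average (under 40% early, over 60% late), the transition state is early; the per cent of the stretch says where it lies on the way, which is another measure.

How high is the climb to it? The calculation gives a barrier in electronic energy above the minimum at the reactant end of the path at ωB97M-V/def2-TZVP//B3LYP-D3(BJ)/def2-SVP in the gas phase that comes to 9.4 kcal/mol. Beside it stands a barrier in electronic energy above the minimum at the reactant end of the path at B3LYP-D3(BJ)/def2-SVP in the gas phase that comes to 6.3 kcal/mol. The blind forecast of 24.0 kcal/mol for the barrier in electronic energy above the minimum at the reactant end of the path at B3LYP-D3(BJ)/def2-SVP in the gas phase came out 17.7 kcal/mol too high.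

Do C5-N9 and N1-C2 change together or one after the other? The blind forecast that C5-N9 would change before N1-C2 along the path does not hold: along the path N1-C2 and C5-N9 change together. C5-N9 reaches half of its change at 33% of the stretch of the path in which the bonds change, and N1-C2 reaches half of its change at 33% of that stretch. Concerning the course of the path, the blind forecast that the path would run in one stage holds: the path has a single stage.

Look again at C5-N9 and N1-C2: at 52% of the stretch of the path in which the bonds change the electronic energy at B3LYP-D3(BJ)/def2-SVP in the gas phase is 3.4 kcal/mol below the minimum at the reactant end of the path, with C5-N9 at 2.07 Å (bond order 0.24), N1-C2 at 2.10 Å (0.24). The point at 52% of that stretch is not the path's end: its energy stands 32.5 kcal/mol above the minimum at the product end of the path. The step carries a reaction energy of -35.9 kcal/mol in electronic energy between the minima at the two ends of the path at B3LYP-D3(BJ)/def2-SVP in the gas phase.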